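Start with the groups on the reacting atoms of `[CH2:3]=[CH:7][O:6][CH2:1][C:9](=[CH2:4])c1ccc(Cl)cc1`. C9 carries a phenyl ring with chlorine para to the point of attachment. C9 is also double-bonded to the terminal methylene C4 and single-bonded to the methylene C1. C1 is bonded to the ether oxygen O6. The other bond of O6 goes to a vinyl group: C7, which bears one hydrogen, is double-bonded to the terminal methylene C3. So the reactant is an ether with two different arms on oxygen, a plain vinyl arm and an arm with the aryl group on its central carbon. Labelled, it is `Clc1ccc([C:9]([CH2:1][O:6][CH:7]=[CH2:3])=[CH2:4])cc1`.

Reading along the chain gives C4, C9, C1, O6, C7, C3: six atoms in a row, with a carbon-carbon double bond at each end. The aryl group on C9 is the one substituent on this chain; every other carbon in it carries hydrogen alone.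

What happens: the two chain ends join as the new bond C3-C4 forms, and O6-C1 breaks in the same step. C7-O6 rises to a double bond, and so does C1-C9. C3-C7 and C9-C4 each drop to a single bond. At the transition state the reacting atoms form a ring of six atoms. The whole change, labelled, is `Clc1ccc([C:9]([CH2:1][O:6][CH:7]=[CH2:3])=[CH2:4])cc1>>Clc1ccc([C:9](=[CH2:1])[CH2:4][CH2:3][CH:7]=[O:6])cc1`.

The product is the aldehyde `[CH2:1]=[C:9]([CH2:4][CH2:3][CH:7]=[O:6])c1ccc(Cl)cc1`. The former ether oxygen O6 is now the carbonyl oxygen on C7, which keeps its one hydrogen. C3 and C4 are now the two methylenes of a chain that runs from C9 to C7. The aryl group stays on C9, with its chlorine still para, and C9 now has C1 as its terminal methylene.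

As drawn, this reaction is a Claisen-type [3,3]-sigmatropic rearrangement of an allyl vinyl or allyl aryl ether, sulfide or amine; a card of that class is counted over 54 such reactions that we have computed ourselves, each with a path that joins its two ends; all of them are computed here along the path that passes through a boat-shaped saddle point, and start from a 5-substituted allyl vinyl ether. At ωB97M-V/def2-TZVP//B3LYP-D3(BJ)/def2-SVP in the gas phase, all energies are electronic; a barrier counts from the minimum at the reactant end of the path. Eight of ten barriers of the card lie between 33.5 kcal/mol and 37.6 kcal/mol; the median is 35.9 kcal/mol. As an estimate for a member left out, the median of the others has a mean absolute error of 1.3 kcal/mol; for 83% of the members it lies within two kcal/mol. Left out in its turn, this reaction is given 35.9 kcal/mol. Calculated, the barrier is 34.9 kcal/mol. That lies inside the span of the card's middle eight tenths. At 1.0 kcal/mol too high, the estimate's miss is about as large as the card's mean error of 1.3 kcal/mol. At the saddle point, C3-C4: between 2.31 Å and 2.43 Å in eight of ten of the card's reactions, 2.38 Å by the card's estimate, 2.38 Å in the calculation; O6-C1: between 1.87 Å and 1.97 Å in eight of ten of the card's reactions, 1.94 Å by the card's estimate, 1.94 Å in the calculation. Judged by how far the bond changes have come, the transition state is central.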